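`COC(OC)C(C)(C)[c:8]1[n:3][s:4][c:1](=O)[o:6]1`

What barrier does the calculation give for the step below, and what does that say for a next step of its class?

C8 of the reactant carries a carbon that bears two methyl groups and a dimethoxymethyl group, and C1 carries a carbonyl oxygen outside the ring. The reaction as drawn is `COC(OC)C(C)(C)[c:8]1[n:3][s:4][c:1](=O)[o:6]1>>COC(OC)C(C)(C)[C:8]#[N+:3][S-:4].O=[C:1]=[O:6]`. As drawn, from left to right, this step is a loss of carbon dioxide from a 1,3,4-oxathiazol-2-one to a nitrile sulfide.

The reactant contains a five-membered ring with one nitrogen, one sulfur, one oxygen and two carbons. Read round this ring, C8 is bonded to N3, N3 to S4, S4 to C1, C1 to O6, and O6 back to C8. C8 therefore stands between nitrogen and oxygen, and the carbonyl carbon C1 stands between sulfur and oxygen. The side chain on C8 contains the two methoxy groups on one carbon, and none of its bonds is among those that change.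

Two bonds break, C8-O6 and S4-C1, and both are bonds of the ring. No bond forms between atoms that were apart in the reactant. C1-O6, which lies between the two breaking bonds, rises to a double bond. The ring is gone, and two molecules stand in its place. One is carbon dioxide, in which C1 bears O6 and the former carbonyl oxygen, each by a double bond. The other is an open chain in which C8 bears the side chain and a triple bond C8-N3, N3 carries a formal positive charge, and S4 is the terminal atom with a formal negative charge.

Electronic energies in the gas phase, barriers from the reactant at its lowest located minimum; both levels on geometries from B3LYP-D3(BJ)/def2-SVP. This step's barrier reads 35.6 kcal/mol at M06-2X/def2-TZVP and 36.6 kcal/mol at ωB97M-V/def2-TZVP, a move by +1.0 kcal/mol. In its class, 170 steps computed alike, the same change comes to +1.1 kcal/mol in the median and to between +0.7 kcal/mol and +1.2 kcal/mol in eight of ten: this step lies inside that span. For a next step of this class computed alike: add the class's median to the barrier at M06-2X/def2-TZVP and allow for 0.4 kcal/mol: in eight of ten or more of these steps the sum lay that near the barrier at ωB97M-V/def2-TZVP. On this step itself 35.6 kcal/mol with the median added gives 36.7 kcal/mol, 0.1 kcal/mol from the 36.6 kcal/mol at ωB97M-V/def2-TZVP: within that allowance; without the median added the miss is 1.0 kcal/mol; this step is one of the 170 steps counted.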